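Let us put the tetrazine on the board, `N#Cc1cccc(-[c:9]2[n:7][n:6][cH:2][n:4][n:3]2)c1`, and beside it the alkyne, `CO[C:10]#[CH:8]`. C9 carries the cyanophenyl ring, C2 carries a hydrogen, C8 is the end of the alkyne with a hydrogen, and C10 carries the methoxy group. The partner of the other member, `C[C:10]#[CH:8]`, has a methyl group on that same C10. That one group is all we change, and it sits directly on an atom that forms a new bond. Drawn out, the reaction is `N#Cc1cccc(-[c:9]2[n:7][n:6][cH:2][n:4][n:3]2)c1.CO[C:10]#[CH:8]>>CO[C:10]1=[CH:8][C@:9]2(c3cccc(C#N)c3)[N:7]=[N:6][C@H:2]1[N:4]=[N:3]2`. Two new bonds form: C9-C8 forms and C2-C10 forms.

Before any number, we ask what the forecaster would say from these drawings alone. The forecaster reasoned that the tetrazine would be the electron-poor partner. It reasoned that the cyano group would make that ring poorer still. The forecaster thought the methoxy group would be a strong donor through its oxygen lone pair. It judged that the methyl group would donate only weakly. The forecaster expected the methoxy member to have the lower barrier, and it guessed a definite size for the gap.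

The level is ωB97M-V/def2-TZVP//B3LYP-D3(BJ)/def2-SVP in the gas phase, the energies are given in electronic energy and a barrier is counted from the separated molecules, unless something else is named. On the direction of the effect, the blind forecast that the methoxy member would have the lower barrier holds: the barrier in electronic energy above the separated molecules at ωB97M-V/def2-TZVP//B3LYP-D3(BJ)/def2-SVP in the gas phase for the methoxy member, 15.6 kcal/mol, is lower than that for the methyl member, 17.1 kcal/mol. The blind forecast of 5.0 kcal/mol for the gap by which the methoxy member would lie below the other, both barriers taken in electronic energy above the separated molecules at ωB97M-V/def2-TZVP//B3LYP-D3(BJ)/def2-SVP in the gas phase, came out 3.5 kcal/mol too large. From one member to the other, the barrier in electronic energy above the separated molecules at ωB97M-V/def2-TZVP//B3LYP-D3(BJ)/def2-SVP in the gas phase of the methoxy member lies 1.5 kcal/mol below that of the methyl member. Alongside it stands a second pair of barriers: the barrier in electronic energy above the separated molecules at B3LYP-D3(BJ)/def2-SVP in the gas phase for the methyl member, 14.1 kcal/mol, is higher than that for the methoxy member, 12.5 kcal/mol.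

Now we look at the transition states. Charges are IAO charges and bond orders are Wiberg bond orders in the IAO basis, at B3LYP-D3(BJ)/def2-SVP. The transition state is early in both members. We take the bonds one at a time. The group sits on C10. The next bond to ask about is C2-C10, and then C9-C8 at the other end of the alkyne. Taking the methyl member by itself, C2-C10 and C9-C8 are about equally far along at the transition state of the methyl member. Setting the pair side by side, the two members are about the same in the share of its change in bond order that C9-C8 has made, the share of its change in bond order that C2-C10 has made, the charge on C9 and the charge on C2, all at the transition state.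

We turn to the two alkyne carbons. At C10, the atom with the group on it, the charge on C10 at the transition state of the methoxy member, 0.18 e, is more positive than that at the transition state of the methyl member, 0.02 e. At its neighbour C8, the charge on C8 at the transition state of the methoxy member, -0.28 e, is more negative than that at the transition state of the methyl member, -0.19 e. At the end of the step stand the products, `COC1=C[C@]2(c3cccc(C#N)c3)N=N[C@H]1N=N2` and `CC1=C[C@]2(c3cccc(C#N)c3)N=N[C@H]1N=N2`, and the reaction energy in electronic energy between the separate, relaxed molecules of the two sides at ωB97M-V/def2-TZVP//B3LYP-D3(BJ)/def2-SVP in the gas phase for the methoxy member, -46.9 kcal/mol, is lower than that for the methyl member, -37.0 kcal/mol.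

Which charge goes along with the barrier in this pair?

In this pair the lower barrier in electronic energy above the separated molecules at ωB97M-V/def2-TZVP//B3LYP-D3(BJ)/def2-SVP in the gas phase goes with the more negative charge on C8 at the transition state.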